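The question: what barrier do two kinds of calculation give for the step `[H]/N=[C:4](/[C:3](=C)O)[NH:6]C=O>>C=[CH:3]O.N=[C:4]=[N:6]C=O`, and what does that say for a next step of its class? On C3 of the reactant `[H]/N=[C:4](\[NH:6]C=O)[C:3](=C)O` sit a hydroxyl group and a methylene end, the latter joined to C3 by a double bond, and the third bond of C3 runs to C4. On C4 sit an imine nitrogen, which carries one hydrogen, and N6, which carries a formyl group and H6. The reactant is therefore an enol at C3 and an amidine at C4, with the formyl group on the amidine nitrogen N6. The step takes this one molecule to two. The steps of its class are taken from two public data sets and computed anew: those in which the same pattern of bonds between the same elements forms, breaks and changes in order.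

The hydrogen H6 changes partner: N6-H6 breaks and C3-H6 forms. The carbon-carbon bond that joins the two parts of the reactant, C4-C3, breaks. N6-C4 rises to a double bond. At the saddle point C3, C4, N6 and H6 form a ring of four atoms. The hydroxyl group, the methylene end, the formyl group and the double bond from C4 to the imine nitrogen are the same on both sides of the reaction as drawn. In the vinyl alcohol `C=[CH:3]O`, C3 now bears the former H6 where C4 stood. In the formyl carbodiimide `N=[C:4]=[N:6]C=O`, C4 now bears two double bonds, one to each nitrogen, and N6 bears the formyl group and no hydrogen.

Gas phase, electronic energies, barriers from the minimum at the reactant end of the path; the geometries come from B3LYP-D3(BJ)/def2-SVP. 89.5 kcal/mol at M06-2X/def2-TZVP, 88.5 kcal/mol at ωB97M-V/def2-TZVP: this step's barrier moves by -1.0 kcal/mol between the two. Over 175 steps of the class, computed alike, that change has a median of -0.5 kcal/mol; its middle eight tenths run from -2.0 kcal/mol to +0.7 kcal/mol: this step lies inside that span. The class's median move, -0.5 kcal/mol, is small: what counts on a next step of this class computed alike is the allowance: the barrier at M06-2X/def2-TZVP with the median added came within 1.5 kcal/mol of the barrier at ωB97M-V/def2-TZVP in eight of ten or more of these steps. For this step the sum is 89.0 kcal/mol and the barrier at ωB97M-V/def2-TZVP 88.5 kcal/mol: 0.5 kcal/mol apart, within the allowance; taken as it is, the barrier at M06-2X/def2-TZVP misses that at ωB97M-V/def2-TZVP by 1.0 kcal/mol; this step is one of the 175 steps counted.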